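`c1cc([C@H:2]2[N:8]=[CH:9][CH2:7]2)ccn1>>c1cc(/[CH:2]=[N:8]/[CH:9]=[CH2:7])ccn1`

`Fc1ccc([C@@H:2]2[CH2:7][CH:9]=[N:8]2)cc1>>Fc1ccc(/[CH:2]=[N:8]/[CH:9]=[CH2:7])cc1`

The two reactions drawn here belong to one class: read from left to right, each is a four-electron ring opening of a 1-azetine.

The single change between the two structures is the group on C2: the 4-pyridyl member carries a pyridine ring bonded through its carbon para to the ring nitrogen, and the 4-fluorophenyl member carries a benzene ring with a fluorine atom para to the point of attachment. Each reactant is a four-membered ring of three carbon atoms and one nitrogen atom, with one carbon-nitrogen double bond in the ring. Around the ring in both members run C2, N8, C9 and C7: C2 bears the aryl group and one hydrogen, N8 is double-bonded to C9, and C7 is a methylene carbon joined to C9 and C2. In both reactions C7-C2 breaks and the ring opens. N8-C2 rises to a double bond, C7-C9 rises to a double bond, and C9-N8 drops to a single bond. The changed group stands directly on C2, an atom of the breaking bond; the ring nitrogen of the 4-pyridyl member and the fluorine of the 4-fluorophenyl member lie at the para position of that aryl ring, away from the reacting atoms. Each product is an open-chain vinyl imine, with the vinyl group on N8 and the aryl group on C2.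

A gap is called only where it is larger than 1.0 kcal/mol; the two barriers have the same kind of zero: the reactant at its lowest located minimum; each structure is the one optimised at B3LYP-D3(BJ)/def2-SVP, whatever the level of its energy; every barrier below is an electronic energy in the gas phase. For the 4-pyridyl member the barrier at B3LYP/def2-SVP is 26.8 kcal/mol, for the 4-fluorophenyl member it is 25.3 kcal/mol: the two lie 1.5 kcal/mol apart, and the 4-fluorophenyl member has the lower barrier. At B3LYP-D3(BJ)/def2-SVP the barrier is 27.0 kcal/mol for the 4-pyridyl member and 25.5 kcal/mol for the 4-fluorophenyl member, a gap of 1.5 kcal/mol with the 4-fluorophenyl member as the lower. The 4-pyridyl member's barrier moves by +0.2 kcal/mol from B3LYP/def2-SVP to B3LYP-D3(BJ)/def2-SVP, the 4-fluorophenyl member's by +0.2 kcal/mol: taken as the 4-fluorophenyl member's barrier less the 4-pyridyl member's, the gap is -1.5 kcal/mol before the change and after, the same to the tenth. For the 399 pairs counted in this class, which 336 reactions make up, 0.3 kcal/mol is the median size of a barrier's move and 0.2 kcal/mol that of a gap's; eight of ten gaps move by 0.8 kcal/mol or less; the order that is called at B3LYP/def2-SVP, in 266 pairs, stands at B3LYP-D3(BJ)/def2-SVP in 254, is turned round in none and is too close to call in 12; this pair is one of those counted. Where a further pair of the class comes in, the estimate of the gap at B3LYP-D3(BJ)/def2-SVP is the gap at B3LYP/def2-SVP, to within 0.8 kcal/mol in eight cases of ten; a barrier by itself moves by 0.3 kcal/mol in the median, more than a gap (0.2 kcal/mol) but less than twice as far; how true either level is lies outside these numbers. For this pair the gap's move is 0.0 kcal/mol: within the 0.8 kcal/mol that covers eight cases of ten; the pair's order holds: the 4-fluorophenyl member has the lower barrier at B3LYP/def2-SVP and at B3LYP-D3(BJ)/def2-SVP.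

How often such an estimate holds was counted on some computed cases of the class; for further cases it may hold less often.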